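Step for my notes, read from the drawing: `c1csc([C:1]#[N+:9][O-:4])c1.COC[C:8]#[CH:7]>>COC[c:8]1[o:4][n:9][c:1](-c2cccs2)[cH:7]1`. On the left, C1 carries a thiophene ring, joined through the ring carbon next to sulfur. C1 is triple-bonded to N9, which carries the formal plus charge, and O4 on N9 carries the formal minus charge. In the other molecule, C8 carries a methoxymethyl group and C7 is the alkyne end with its one hydrogen. On the right, the thiophene ring stays on C1 and the methoxymethyl group stays on C8.

The step drawn here, read from left to right, is a 1,3-dipolar cycloaddition of a nitrile oxide to an alkyne. Partner A is `[O-:4][N+:9]#[C:1]c1cccs1`, which bears C1, O4 and N9, and partner B is `[CH:7]#[C:8]COC`, which bears C7 and C8.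

Two bonds have to form, C1-C7 and O4-C8. That joins the two ends of partner A to the two alkyne carbons of partner B. The product is a five-membered ring with oxygen and nitrogen bonded to each other. C1-N9 and C7-C8 are triple bonds on the left, and both belong to the ring on the right. Open questions: how long are the new contacts at the transition state, what has become of the bonds already there, which way do electrons run between the partners, and what does the bending cost?

At the transition state the reacting atoms form a ring of five atoms. The optimised structure has C1-C7 at 2.20 Å and O4-C8 at 2.36 Å at the transition state. For scale, the closed ring has C1-C7 at 1.43 Å at the product end of the path and O4-C8 at 1.34 Å.

Next I need a scale for bonding. Charges are IAO charges and bond orders are Wiberg bond orders in the IAO basis. How far has each new bond come, then? C1-C7 stands at 22% of its change in bond order at the transition state, and O4-C8 stands at 16% of its change in bond order. The two forming bonds have made 19% of their change in bond order on average, and this is an early transition state. The path has a single stage.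

What about the bonds already present in the partners? The calculation has a bond order of 2.05 for C1-N9 at the transition state, a bond order of 2.61 for C7-C8 and a bond order of 1.42 for N9-O4.

Time for the energies. Energies are given in electronic energy at B3LYP-D3(BJ)/def2-SVP in the gas phase and a barrier is counted from the separated molecules, unless something else is named.

Now the electrons. Two orbital pairings are open, one for each direction of flow between the partners. Which has the smaller gap? The gap from the HOMO of partner A to the LUMO of partner B, 6.9 eV, is larger than the gap from the HOMO of partner B to the LUMO of partner A, 5.7 eV.

What does it cost to bend each partner into shape, what comes back once they interact, and how high is the barrier? The 16.8 kcal/mol of electronic energy to distort partner A, the 4.9 kcal/mol of electronic energy to distort partner B and the electronic interaction energy of -12.9 kcal/mol between them add up to the barrier of 8.8 kcal/mol in electronic energy above the separated molecules at B3LYP-D3(BJ)/def2-SVP in the gas phase.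

Where does the step end, with the ring closed? The calculation lands on a reaction energy that comes to -82.4 kcal/mol between the separate, relaxed molecules of the two sides, in electronic energy at B3LYP-D3(BJ)/def2-SVP in the gas phase.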